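Look first at what sits on the atoms that have to react. In `COC(=O)c1cccc([C:8]#[N+:4][S-:2])c1` three atoms in a row do the work: C8, N4 and S2. C8 carries an aryl ring with a methyl ester group in the meta position, N4 has a formal plus charge, and S2 ends the chain with a formal minus charge and nothing else attached to it. The ester group takes no part in the list of changing bonds. The partner is `[CH:3]#[C:5]Cl`, a two-carbon alkyne. Its triple bond joins C5, which carries the chlorine, to C3, which carries a hydrogen.

Two bonds form whichever way the pieces meet, and the product has a five-membered ring holding nitrogen and sulfur. What a chemist wants to know is which isomer comes from which line-up, and the drawing leaves two open. In one, C8 bonds to C3 and S2 bonds to C5, as in `COC(=O)c1cccc([C:8]#[N+:4][S-:2])c1.Cl[C:5]#[CH:3]>>COC(=O)c1cccc(-[c:8]2[n:4][s:2][c:5](Cl)[cH:3]2)c1`. The ring then runs C8, N4, S2, C5, C3, with the chlorine on the carbon beside sulfur, and the product is `COC(=O)c1cccc(-[c:8]2[cH:3][c:5](Cl)[s:2][n:4]2)c1`. This is the path called substituted carbon at sulfur. In the other, C8 bonds to C5 and S2 bonds to C3, as in `COC(=O)c1cccc([C:8]#[N+:4][S-:2])c1.Cl[C:5]#[CH:3]>>COC(=O)c1cccc(-[c:8]2[n:4][s:2][cH:3][c:5]2Cl)c1`. The ring now runs C8, N4, S2, C3, C5, with the chlorine on the carbon beside the aryl-bearing C8, and the product is `COC(=O)c1cccc(-c2nscc2Cl)c1`. This is the path called substituted carbon at carbon. The two products are isomers, with the same atoms and the chlorine in a different place.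

The forecaster reasoned that S2 would be the nucleophilic end of the chain and that C8 would be the electrophilic end. It reasoned that the chlorine would put the larger empty-orbital coefficient on C5 and leave the larger filled-orbital coefficient on C3. The forecaster expected that S2 would pair best with C5 and C8 with C3. The forecaster argued that the other line-up would set the aryl ring and the chlorine next to each other in the forming ring. The forecaster expected that the substituted carbon at sulfur path would have the lower barrier.

Unless something else is named, an energy here is an electronic energy at ωB97M-V/def2-TZVP on geometries from B3LYP-D3(BJ)/def2-SVP in the gas phase, and a barrier is counted from the separated molecules. The blind forecast that the substituted carbon at sulfur path would have the lower barrier does not hold: the barrier in electronic energy above the separated molecules at ωB97M-V/def2-TZVP//B3LYP-D3(BJ)/def2-SVP in the gas phase on the substituted carbon at carbon path, 12.0 kcal/mol, and that on the substituted carbon at sulfur path, 12.1 kcal/mol, are about the same.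

Now the structures at the top of each climb, where the same four atoms are in play and only the partners swap. Start with the line-up that brings C8 to C3: the optimised structure has 2.32 Å for C8-C3 and 2.78 Å for S2-C5 at the transition state of the substituted carbon at sulfur path. The bond orders are of Wiberg's kind, in the IAO basis, at B3LYP-D3(BJ)/def2-SVP. By that count, C8-C3 has made 18% of its change in bond order at the transition state of the substituted carbon at sulfur path, and S2-C5 has made 17% of its change in bond order. Comparing the two new bonds of this line-up, C8-C3 and S2-C5 are about equally far along at the transition state of the substituted carbon at sulfur path.

Turn to the line-up that brings C8 to the chlorine-bearing C5, where the computed structure shows 2.38 Å for C8-C5 and 2.67 Å for S2-C3 at the transition state of the substituted carbon at carbon path. Here C8-C5 has made 17% of its change in bond order, and S2-C3 has made 20% of its change in bond order. For this pair of new bonds, S2-C3 and C8-C5 are about equally far along at the transition state of the substituted carbon at carbon path. Setting the two structures side by side, the transition state is early in both paths.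

Back to the question of the two isomers and the gap between their barriers. The barrier in electronic energy above the separated molecules at ωB97M-V/def2-TZVP//B3LYP-D3(BJ)/def2-SVP in the gas phase of the substituted carbon at sulfur path and that of the substituted carbon at carbon path lie 0.1 kcal/mol apart, which counts as about the same. The substituted carbon at carbon path and the substituted carbon at sulfur path lie too close to name a winner. At the product end of each path, the reaction energy in electronic energy between the separate, relaxed molecules of the two sides at ωB97M-V/def2-TZVP//B3LYP-D3(BJ)/def2-SVP in the gas phase on the substituted carbon at carbon path, -91.3 kcal/mol, and that on the substituted carbon at sulfur path, -91.7 kcal/mol, are about the same. For a second reading of the pair, the barrier in electronic energy above the separated molecules at B3LYP-D3(BJ)/def2-SVP in the gas phase on the substituted carbon at carbon path, 8.2 kcal/mol, and that on the substituted carbon at sulfur path, 8.3 kcal/mol, are about the same.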